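I start with the drawing: `[cH:3]1[cH:10][n:6][n:8][cH:4][n:7]1.CS[C:1](C)=[CH2:9]>>CS[C@:1]1(C)[C@@H:4]2[N:8]=[N:6][C@@H:10]([CH:3]=[N:7]2)[CH2:9]1`. C1 carries a methyl group and a methylthio group. Its neighbour C9 is a bare methylene end. On the ring, C4 bears one hydrogen and sits between N7 and N8. C10 bears one hydrogen and sits between C3 and N6. C4 and C10 are opposite ring atoms. I pair the ends up: C4-C1 forms, and C10-C9 forms. C9-C1 drops to a single bond. N6-N8 rises to a double bond, and C3-N7 rises to a double bond. The step drawn here, read from left to right, is a Diels-Alder reaction of an azine with an alkene.

Now I fix the footing. The saddle point and the minima on both sides were optimised at B3LYP-D3(BJ)/def2-SVP. Every other level is a single point on those geometries. Two questions are open. How high is the barrier at each level? And what reaction energy goes with it? Barriers are counted from the separated molecules; unless something else is named they are given in electronic energy, in the gas phase, at B3LYP-D3(BJ)/def2-SVP. The calculation gives an 18.2 kcal/mol barrier in electronic energy above the separated molecules at B3LYP-D3(BJ)/def2-SVP in the gas phase. The whole step comes out at a -11.2 kcal/mol reaction energy in electronic energy between the separate, relaxed molecules of the two sides at B3LYP-D3(BJ)/def2-SVP in the gas phase.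

Next I strip the dispersion term from that level. That leaves a 29.1 kcal/mol barrier in electronic energy above the separated molecules at B3LYP/def2-SVP//B3LYP-D3(BJ)/def2-SVP in the gas phase. The step itself stands at a -0.5 kcal/mol reaction energy in electronic energy between the separate, relaxed molecules of the two sides at B3LYP/def2-SVP//B3LYP-D3(BJ)/def2-SVP in the gas phase. At B3LYP-D3(BJ)/def2-SVP, in electronic energy, the D3(BJ) dispersion term lowers the barrier, counted from the separated molecules, by 10.9 kcal/mol.

I move on to one functional name with two basis sets. Here I find a 19.2 kcal/mol barrier in electronic energy above the separated molecules at M06-2X/6-31G(d)//B3LYP-D3(BJ)/def2-SVP in the gas phase. The step comes to a -17.7 kcal/mol reaction energy in electronic energy between the separate, relaxed molecules of the two sides at M06-2X/6-31G(d)//B3LYP-D3(BJ)/def2-SVP in the gas phase. Changing the basis set, I reach a 23.4 kcal/mol barrier in electronic energy above the separated molecules at M06-2X/def2-TZVP//B3LYP-D3(BJ)/def2-SVP in the gas phase. The step now stands at a -11.1 kcal/mol reaction energy in electronic energy between the separate, relaxed molecules of the two sides at M06-2X/def2-TZVP//B3LYP-D3(BJ)/def2-SVP in the gas phase. Going from B3LYP-D3(BJ)/def2-SVP to M06-2X/def2-TZVP//B3LYP-D3(BJ)/def2-SVP, in electronic energy in the gas phase, raises the barrier, counted from the separated molecules, by 5.2 kcal/mol.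

Two levels are left, and I take them one at a time. The next one computes a 14.7 kcal/mol barrier in electronic energy above the separated molecules at PBE0-D3(BJ)/def2-SVP//B3LYP-D3(BJ)/def2-SVP in the gas phase. For the step I note a -20.5 kcal/mol reaction energy in electronic energy between the separate, relaxed molecules of the two sides at PBE0-D3(BJ)/def2-SVP//B3LYP-D3(BJ)/def2-SVP in the gas phase. Going from B3LYP-D3(BJ)/def2-SVP to PBE0-D3(BJ)/def2-SVP//B3LYP-D3(BJ)/def2-SVP, in electronic energy in the gas phase, lowers the barrier, counted from the separated molecules, by 3.5 kcal/mol. The final level yields a 23.3 kcal/mol barrier in electronic energy above the separated molecules at ωB97X-D/6-311+G(d,p)//B3LYP-D3(BJ)/def2-SVP in the gas phase. Its step comes to a -14.0 kcal/mol reaction energy in electronic energy between the separate, relaxed molecules of the two sides at ωB97X-D/6-311+G(d,p)//B3LYP-D3(BJ)/def2-SVP in the gas phase. Going from B3LYP-D3(BJ)/def2-SVP to ωB97X-D/6-311+G(d,p)//B3LYP-D3(BJ)/def2-SVP, in electronic energy in the gas phase, raises the barrier, counted from the separated molecules, by 5.1 kcal/mol.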